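In `C=C/[CH:5]=[N+:9](/C)[O-:7].C[C:3](C)=[CH:8]CC#N>>C=C[C@@H:5]1[N:9](C)[O:7][C@@H:8](CC#N)[C:3]1(C)C`, two bonds have to be made: C5-C3 and O7-C8. No bond is drawn as broken outright; C5-N9 drops to a single bond, and C3-C8 drops to a single bond. The step drawn here, read from left to right, is a 1,3-dipolar cycloaddition of a nitrone to an alkene. In the left partner, C5 carries a vinyl group and is doubly bonded to N9, which bears a methyl group, a formal positive charge and O7, the seat of the formal negative charge. In the right partner, C3 carries two methyl groups and C8 a cyanomethyl group. The new ring holds five atoms, C5, N9, O7, C8 and C3; the formal charges are gone from the product, and the vinyl group is carried along unchanged. The transition state in question is the endo one, with cyanomethyl as the reference group.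

How high is the barrier of this step? One saddle point can be quoted in several ways: which kind of energy is meant, and from which starting point is it counted? A definite convention comes first: unless something else is named, an energy here is an electronic energy at ωB97M-V/def2-TZVP on geometries from B3LYP-D3(BJ)/def2-SVP in the gas phase and a barrier is counted from the separated molecules. The calculation assigns the step a barrier of 20.2 kcal/mol in electronic energy above the separated molecules at ωB97M-V/def2-TZVP//B3LYP-D3(BJ)/def2-SVP in the gas phase.

What becomes of this number as terms join the bare electronic energy? Zero-point energy is the vibrational energy that every molecule retains in its lowest vibrational state. With this term included, the step has a barrier of 21.6 kcal/mol in electronic energy with zero-point energy above the separated molecules at ωB97M-V/def2-TZVP//B3LYP-D3(BJ)/def2-SVP in the gas phase. Enthalpy comes next, with a barrier of 20.8 kcal/mol in enthalpy above the separated molecules at ωB97M-V/def2-TZVP//B3LYP-D3(BJ)/def2-SVP in the gas phase. Free energy brings a barrier of 36.0 kcal/mol in free energy (harmonic, 1 atm) above the separated molecules at ωB97M-V/def2-TZVP//B3LYP-D3(BJ)/def2-SVP in the gas phase. A second treatment of the vibrations yields a barrier of 36.1 kcal/mol in free energy (low modes after Grimme, 1 atm) above the separated molecules at ωB97M-V/def2-TZVP//B3LYP-D3(BJ)/def2-SVP in the gas phase. The standard state is the remaining choice. The harmonic treatment at the other standard state arrives at a barrier of 34.1 kcal/mol in free energy (harmonic, 1 M) above the separated molecules at ωB97M-V/def2-TZVP//B3LYP-D3(BJ)/def2-SVP in the gas phase. The second treatment there arrives at a barrier of 34.2 kcal/mol in free energy (low modes after Grimme, 1 M) above the separated molecules at ωB97M-V/def2-TZVP//B3LYP-D3(BJ)/def2-SVP in the gas phase.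

From where is the count taken? The two partners also form a complex, and this minimum at the reactant end of the path offers a second zero. Counted from the complex of the two partners the barrier in electronic energy at B3LYP-D3(BJ)/def2-SVP in the gas phase is 9.4 kcal/mol higher than counted from the separated molecules. The depth of the complex is no sharp number here: in a double-zeta basis close partners borrow each other's basis functions, and that lowers both the complex and the transition state by a few kcal/mol against the separated molecules. The saddle point itself stays the same; only the zero has moved. From this zero the step has a barrier of 27.6 kcal/mol in electronic energy above the complex of the two partners at ωB97M-V/def2-TZVP//B3LYP-D3(BJ)/def2-SVP in the gas phase. Its free-energy counterpart is a barrier of 32.6 kcal/mol in free energy (harmonic, 1 M) above the complex of the two partners at ωB97M-V/def2-TZVP//B3LYP-D3(BJ)/def2-SVP in the gas phase.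

Where does the step lead? The path shows a -15.0 kcal/mol reaction energy in electronic energy between the minima at the two ends of the path at B3LYP-D3(BJ)/def2-SVP in the gas phase. The step has a -24.4 kcal/mol reaction energy in electronic energy between the minima at the two ends of the path at ωB97M-V/def2-TZVP//B3LYP-D3(BJ)/def2-SVP in the gas phase.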